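The molecule is `C[c:6]1cc[o:5][c:8]1[C:4](=[O:2])[NH:3][c:9]1c2ccccc2c(N2C(=O)c3cccc(F)c3C2=O)c[cH:7]1`. At one end lies a phthalimide with a fluorine on its benzene ring. The imide nitrogen is bonded to a naphthalene, and on the same naphthalene ring, at the position opposite that attachment, C9 carries N3. N3 bears H3 and is bonded to C4, the carbonyl carbon that holds O2 and, through C8, a furan ring with ring oxygen O5 and a methyl group on C6. The moving part is the bond C4-N3. The motion is a rotation about the bond from carbon to nitrogen in an N-aryl amide.

The forecaster read C4-N3 as a secondary amide bond with partial double-bond character, where turning it breaks the overlap between the nitrogen lone pair and the carbonyl. The start looked like the usual arrangement, with C9 syn to O2 and H3 directed toward the furan side, where it could make a weak contact with O5. The naphthyl group, pushed out of the amide plane by its peri hydrogen, seemed to gain little from the nitrogen lone pair at the start, yet at the saddle point that lone pair could turn toward the aryl ring and recover some stabilisation. The electron-rich furan, donating into the carbonyl in competition with nitrogen, appeared to weaken the amide resonance a little, and together these effects placed the barrier below that of a simple alkyl amide, with the loss of the H3 to O5 contact pushing it back up slightly. The end form put the large aryl group beside the furan (on its methyl-bearing side, the forecaster mistakenly thought, though from that start the turn brings it to the O5 side) and gave up that contact, while face-to-face contact between the aryl and furan rings recovered part of the cost, leaving the end uphill. At the saddle point the bond was taken to become almost a single bond, and therefore to stretch.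

Behind both geometries and energies stands a neural network potential named OrbMol v2. The side of O2 is held by C9 at the outset and by H3 at the finish. Energies are gas-phase electronic energy, measured from the starting minimum. The profile opens with a climb of 15.9 kcal/mol to the saddle point. The path began from one initial conformer. The guess for the barrier, 16.0 kcal/mol, proved 0.1 kcal/mol too high. The second minimum sits 3.7 kcal/mol above the first. For end minus start the forecast came to 4.0 kcal/mol, 0.3 kcal/mol too high. The second minimum faces a return barrier of 12.2 kcal/mol. The potential aims to copy ωB97M-V/def2-TZVPD. The motion itself is read from the atoms around the axis. At the top C4-N3 measures 1.44 Å; it is 1.37 Å at the outset and 1.37 Å at the finish. The forecast of 1.44 Å for the axis at the saddle point met the computed value. C4-O2 is 1.22 Å at the outset, 1.21 Å at the top and 1.22 Å at the finish. At the outset the torsion O2-C4-N3-H3 is about 180°, at the top 75°, at the finish about 5°. The torsion angle O2-C4-N3-C9 passes from about 0° at the outset to -62° at the top and to about -155° at the finish. The sum of the three bond angles at N3 goes from 360° at the outset to about 345° at the top and to 357° at the finish. At the top both groups on N3 lean toward O2, one on each face of the carbonyl plane. Only one of the two ways over the top was computed. The contact H3···O5 passes from 2.1 Å through 3.3 Å at the top to 3.8 Å. A turn about N3-C9 comes with the motion. The departure from flat about N3-C9 goes from about 15° through about 20° at the top to about 50°. The departure from flat about C8-C4 moves from about 0° through about 0° at the top to about 25°.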